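Bonds to track in `[CH:7]#[CH:1].c1cc(O[BH:6]Oc2ccoc2)co1>>c1cc(O[B:6](Oc2ccoc2)[CH:7]=[CH2:1])co1`: C7-B6 and C1-H6 have to be made, and B6-H6 has to be broken. The step drawn here, read from left to right, is a hydroboration of an alkyne by a free monomeric borane, boron and hydrogen adding to one side over four centres.

The alkyne is acetylene: C7 and C1 are joined by a triple bond, and each carbon carries one hydrogen and nothing else. Its two ends bear identical substituents, and as drawn only the labels tell them apart. On the other partner, B6 is three-coordinate, with H6 and two oxygens as its neighbours. H6 is the only hydrogen on boron. Each of the two oxygens links B6 to a furan, a five-membered ring with one ring oxygen. The attachment point in each ring is a ring carbon that has no direct bond to the ring oxygen. The two groups on oxygen are identical, and neither molecule carries a formal charge as drawn.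

Boron ends up on C7 and H6 on the neighbouring carbon, C1. What is new in the product is the pair of bonds C7-B6 and C1-H6, and C7-C1 is a double bond where the alkyne had a triple bond. C7 now bears B6 and one hydrogen, C1 bears two hydrogens, one of them the former H6, and B6 bears C7 and the two oxygens.

Barriers from the separated molecules, in electronic energy, in the gas phase, on geometries optimised at B3LYP-D3(BJ)/def2-SVP. -6.1 kcal/mol: by so much this step's barrier moves from B3LYP/def2-SVP, 29.5 kcal/mol, to B3LYP-D3(BJ)/def2-SVP, 23.4 kcal/mol. Of its class 67 steps are computed alike: for them that move has a median of -6.1 kcal/mol, and eight of ten lie between -8.1 kcal/mol and -5.0 kcal/mol: this step lies inside that span. The barrier at B3LYP/def2-SVP with the class's median added came within 2.0 kcal/mol of the barrier at B3LYP-D3(BJ)/def2-SVP in eight of ten or more of these steps: allow for as much on a next step of the class. This step's own barriers, 29.5 kcal/mol at B3LYP/def2-SVP and 23.4 kcal/mol at B3LYP-D3(BJ)/def2-SVP, differ by 6.1 kcal/mol; the class's median added gives a sum of 23.4 kcal/mol, 0.0 kcal/mol away: within the allowance. The 67 steps counted include this step.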